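On the alkene side, `CNC(=O)[CH:7]=[CH2:3]` carries a methylamide group on C7, attached through its carbonyl carbon, and a hydrogen; C3, at the other end of the double bond, is a bare methylene end. The partner, nitrous oxide, `[N-:4]=[N+:6]=[O:2]`, is a three-atom chain with O2 at one end, N4 at the other and N6 between them; as drawn, N6 has the formal plus charge and N4 the formal minus charge. The product side is one molecule, `CNC(=O)[C@@H:7]1[O:2][N:6]=[N:4][CH2:3]1`. The step drawn here, read from left to right, is a 1,3-dipolar cycloaddition of nitrous oxide to an alkene. O2, N6, N4, C3 and C7 make up a five-membered ring on the product side, with no formal charges. Two new bonds close it: O2-C7 and N4-C3. C7-C3 drops to a single bond, and O2-N6 drops to a single bond. In the ring, C3 is a methylene bonded to N4, and C7 carries O2, its hydrogen and the methylamide group, and is drawn as one stereocentre. Reaction energies are differences between the separate, relaxed molecules of the two sides; both levels are run on one set of geometries, from B3LYP-D3(BJ)/def2-SVP; all energies are electronic energies in the gas phase. At B3LYP-D3(BJ)/def2-SVP this step's reaction energy is -9.7 kcal/mol; at B3LYP-D3(BJ)/def2-TZVP it is -6.0 kcal/mol: the reaction energy shifts by +3.7 kcal/mol. For this class (152 counted steps), the median shift is +4.0 kcal/mol and eight of ten fall between +3.4 kcal/mol and +4.7 kcal/mol; this step is among those counted and lies inside that span. Given a further step of the class, the reaction energy at B3LYP-D3(BJ)/def2-TZVP is estimated as the one at B3LYP-D3(BJ)/def2-SVP plus 4.0 kcal/mol, usually to within 0.7 kcal/mol, that span's farthest reach from its median; what the margin covers is the shift's spread among the counted steps, not the error of either level. This step by the rule: -9.7 kcal/mol plus 4.0 kcal/mol comes to -5.7 kcal/mol; the value computed at B3LYP-D3(BJ)/def2-TZVP is -6.0 kcal/mol; 0.3 kcal/mol apart, inside the margin.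

How often such an estimate holds was counted on some computed cases of the class; for further cases it may hold less often.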